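`C[C:8]#[C:6]C.Fc1c(F)c(F)c([S:9][OH:5])c(F)c1F>>C/[CH:8]=[C:6](\C)[S@:9](c1c(F)c(F)c(F)c(F)c1F)=[O:5]`

`C[C:8]#[C:6]C.COC(=O)C[S:9][OH:5]>>COC(=O)C[S@:9](/[C:6](C)=[CH:8]/C)=[O:5]`

Read from left to right, both reactions drawn here are of one class: each is a syn addition of a sulfenic acid to an alkyne over five centres, giving the vinyl sulfoxide.

The pentafluorophenyl member and the (methoxycarbonyl)methyl member start from the same alkyne, `C[C:8]#[C:6]C`, a four-carbon chain with the triple bond between C6 and C8 and a methyl group on each of those two carbons. The second partner is a sulfenic acid in each case: `Fc1c(F)c(F)c([S:9][OH:5])c(F)c1F` for the pentafluorophenyl member and `COC(=O)C[S:9][OH:5]` for the (methoxycarbonyl)methyl member. In both, the sulfur S9 carries the hydroxyl oxygen O5, and O5 carries the hydrogen H5.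

The bond changes are the same in both reactions. Two bonds form, C6-S9 and C8-H5, and one breaks, O5-H5. Oxygen O5 stays on S9 throughout, and the bond between them goes from single to double as drawn. C6 and C8 stay joined to each other, by a triple bond in the alkyne and a double bond in the product.

The one group that changes is the group on S9, an atom that takes on a new bond. In the pentafluorophenyl member, S9 is bonded directly to a ring carbon of a benzene ring bearing five fluorine atoms. In the (methoxycarbonyl)methyl member, S9 is bonded to a methylene carbon that carries a methyl ester.

Each product is a vinyl sulfoxide. Its sulfur holds O5, the varied group and C6. On the double bond, C6 holds S9 and one methyl group, and C8 holds the former H5 and the other methyl group.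

The geometries come from B3LYP-D3(BJ)/def2-SVP for both levels; for either member a barrier is the height above the separated molecules; the kind of energy and the medium stay the same throughout: electronic energy, in the gas phase; which barrier is the lower is said only for gaps over 1.0 kcal/mol.

At B3LYP/def2-SVP one finds a barrier of 20.6 kcal/mol for the pentafluorophenyl member and of 20.5 kcal/mol for the (methoxycarbonyl)methyl member: 0.1 kcal/mol apart, and so too close to call.

The pentafluorophenyl member comes to a barrier of 12.9 kcal/mol at B3LYP-D3(BJ)/def2-SVP, the (methoxycarbonyl)methyl member to one of 11.5 kcal/mol, a gap of 1.4 kcal/mol with the (methoxycarbonyl)methyl member as the lower.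

The barriers move by -7.7 kcal/mol for the pentafluorophenyl member and by -9.0 kcal/mol for the (methoxycarbonyl)methyl member between B3LYP/def2-SVP and B3LYP-D3(BJ)/def2-SVP; with its sign, as the (methoxycarbonyl)methyl member's barrier less the pentafluorophenyl member's, the gap reads -0.1 kcal/mol and then -1.4 kcal/mol: a move of 1.3 kcal/mol.

Over 274 counted pairs, made of 197 reactions of this class, a gap moves by 0.5 kcal/mol in the median where a barrier moves by 6.4 kcal/mol (sizes alone), and by 1.0 kcal/mol or less in eight pairs of ten; among the 125 pairs with a called gap at B3LYP/def2-SVP the order is the same at B3LYP-D3(BJ)/def2-SVP for 93, the other way round for 1 and too close to call for 31; this pair is one of those counted.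

With a further pair of the class in view, the gap at B3LYP-D3(BJ)/def2-SVP is estimated as the gap at B3LYP/def2-SVP, plus or minus 1.0 kcal/mol in eight cases of ten; against a gap's 0.5 kcal/mol, a barrier's own median move is 6.4 kcal/mol: twice as much or more; none of these numbers says how accurate either level is.

For this pair the gap's move is 1.3 kcal/mol: beyond the 1.0 kcal/mol that covers eight cases of ten; too close to call at B3LYP/def2-SVP, the pair's order is called at B3LYP-D3(BJ)/def2-SVP: the (methoxycarbonyl)methyl member has the lower barrier.

How often such an estimate holds was counted on some computed cases of the class; for further cases it may hold less often.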